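The bonds to be made and the bonds to be lost are read from the drawing: `Cl[C:2]1=[CH:3][CH:9]=[CH:5]C1.CO/[CH:6]=[CH:8]/C=O>>CO[C@H:6]1[C@@H:5]2C[C@@:2](Cl)([CH:3]=[CH:9]2)[C@@H:8]1C=O`. The step drawn here, read from left to right, is a Diels-Alder reaction.

Two new bonds have to be made, C2-C8 and C5-C6. No bond breaks outright. C2-C3, C9-C5 and C8-C6 each drops to a single bond, and C3-C9, a single bond as drawn, rises to a double bond.

The diene `Cl[C:2]1=[CH:3][CH:9]=[CH:5]C1` is a five-membered carbon ring. It holds C2, C3, C9 and C5 in a row, and a methylene carbon closes the ring between C5 and C2. C2 carries the chlorine and no hydrogen, while C3, C9 and C5 carry one hydrogen each.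

The other partner `CO/[CH:6]=[CH:8]/C=O` is an open chain with one carbon-carbon double bond, C8-C6, drawn trans. C6 bears a methoxy group and one hydrogen; C8 bears an aldehyde group and one hydrogen.

C2 meets C8 and C5 meets C6, so the chlorinated end of the diene bonds to the carbon with the aldehyde group, and the other end to the carbon with the methoxy group. At the saddle point the reacting atoms form a ring of six atoms, and the shape there is exo, with the aldehyde's carbonyl group s-cis to the C8-C6 double bond.

The product `CO[C@H:6]1[C@@H:5]2C[C@@:2](Cl)([CH:3]=[CH:9]2)[C@@H:8]1C=O` is bicyclic. Its new six-membered carbon ring is spanned by the methylene carbon, which now bridges C2 and C5. C2 keeps the chlorine at one bridgehead, and C3-C9 is the double bond of the new ring.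

On geometries from B3LYP-D3(BJ)/def2-SVP throughout: electronic energies in the gas phase, with barriers from the separated molecules. This step's barrier is 26.0 kcal/mol at B3LYP/def2-SVP and 14.9 kcal/mol at B3LYP-D3(BJ)/def2-SVP: it moves by -11.1 kcal/mol. Its class, 3,831 steps computed alike, has a median of -10.5 kcal/mol for that change, with eight of ten from -12.3 kcal/mol to -9.0 kcal/mol: this step lies inside that span. In eight of ten or more of these steps the class's median, added to the barrier at B3LYP/def2-SVP, gave the barrier at B3LYP-D3(BJ)/def2-SVP to within 1.8 kcal/mol: on a next step of the class computed alike allow for that much. This step's own sum, 15.5 kcal/mol, misses its barrier at B3LYP-D3(BJ)/def2-SVP by 0.6 kcal/mol: within the allowance.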